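What happens, bond by bond, in `c1(cccc2ccccc21)CN(Cc1ccc(cc1)[C:9](c1ccccc1)=[CH2:7])C.C[C:4](C)C>>c1c2c(ccc1)c(ccc2)CN(Cc1ccc(cc1)[C:9](c1ccccc1)[CH2:7][C:4](C)(C)C)C`?

Let us begin with the bonds. C7-C4 forms, joining the radical centre C4 of the tert-butyl radical to the methylene carbon C7 of the substrate. No bond is drawn as breaking. C7-C9 falls to a single bond, and in the product C9 carries the radical centre.

The drawing shows an attack of a carbon radical at the methylene end of a vinyl arene.

Now look at the groups on the reacting atoms. C4 carries three methyl groups, and C7 carries two hydrogens. C9 carries two benzene rings: one is a plain phenyl ring, and the other bears, para to C9, a methylene group linked to a tertiary amine nitrogen. That nitrogen also holds a methyl group and a naphthylmethyl group.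

This leaves three questions. How long are C7-C4 and C7-C9 in the transition state? How high is the barrier? Where does the step finish in energy?

Take the geometry of the substrate as the reference: its double bond has C7-C9 at 1.33 Å at the start of the path. The transition state shows C7-C4 of length 2.35 Å at the saddle point and a C7-C9 distance of 1.36 Å at the transition state. The radical that forms has a C7-C4 length of 1.55 Å at the product end and a C7-C9 distance of 1.50 Å at the product end of the path.

Now the energies. Note that energies are gas-phase free energy (298 K, 1 atm, low modes treated after Grimme), measured from the partners' complex. Both geometries and energies were obtained with OrbMol v2, a neural network potential.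

How high is the step? The calculation gives a barrier of 6.9 kcal/mol. And where does it finish? The computed step has a -22.9 kcal/mol reaction energy between the two end minima. Just one starting arrangement and conformer of the partners was followed. The potential imitates ωB97M-V in def2-TZVPD.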